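The forecaster could see the two reactants, `CC(=O)N(C)C=O` and `C`, the product `CN(C=O)C(C)(C)O`, and the list of bonds that change. It could see no geometry of the saddle point, no bond order, no charge and no energy. The labelled equation is `CN(C=O)[C:5](C)=[O:8].[CH4:1]>>CN(C=O)[C:5](C)([OH:8])[CH3:1]`.

Read off the drawings, the step is simple to state. C1-H1 of methane breaks. C5-C1 forms at the acetyl carbon, and O8-H1 forms at its oxygen. C5-O8 drops to a single bond. The four reacting atoms C1, H1, O8 and C5 make up a ring of four at the saddle point, and the product is one molecule.

The forecaster reasoned that methane brings nothing helpful to such an addition, neither lone pairs nor an empty orbital within reach. It thought that the bond to be broken is strong and nonpolar. The forecaster pictured the hydrogen handed over to oxygen inside a tight ring of four atoms, and it expected poor overlap there. The forecaster argued that the nitrogen lone pair is shared between two carbonyl groups, so that the acetyl carbon should be somewhat keener to take a carbon partner than in a simple amide, and it judged this help to be slight. From all this it expected a very high barrier of the kind that unassisted four-centre additions of alkanes to carbonyl groups should show. For the geometry, the forecaster assumed that the carbonyl carbon would be only partly pyramidal, so the new carbon-carbon contact should still be long. It pictured the hydrogen roughly in the middle between its old carbon and its new oxygen. The forecaster concluded that bond making and bond breaking would be about balanced, so the transition state should be central.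

Bond orders (Wiberg, IAO basis) and IAO charges are ours, at B3LYP-D3(BJ)/def2-SVP on the geometries of the RGD1 data set. The saddle point and the energies are that set's own: electronic energies at B3LYP-D3/TZVP in the gas phase, each side as the set optimised it, each molecule on its own. The set assigned the saddle point to this reaction with a trained classifier, and it reports no path followed from it at a DFT level.

Now to the ring itself. The saddle point shows C5-C1 at 2.20 Å and O8-H1 at 1.21 Å and C1-H1 at 1.50 Å at the transition state. The bond orders put numbers on the same picture: the calculation gives a bond order of 0.33 for C5-C1, a bond order of 0.39 for O8-H1 and a bond order of 0.30 for C1-H1. The carbonyl bond is left with a bond order of 1.14 for C5-O8. On the hydrogen and its two neighbours: at the transition state, O8-H1 is less advanced than C1-H1. On how far each bond has come: C1-H1 has made 70% of its change in bond order at the transition state, and O8-H1 has made 45% of its change in bond order. For the carbon-carbon bond, C5-C1 has made 34% of its change in bond order. By this measure bond breaking runs ahead of bond making, where the forecaster had expected the two to be about balanced. Over the whole set, the three forming and breaking bonds have made 49% of their change in bond order on average.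

The charges tell how the ring is polarised. The calculation gives C1 with a charge of -0.68 e and H1 with a charge of 0.34 e. On the carbonyl side it gives O8 with a charge of -0.61 e and C5 with a charge of 0.47 e.

Then the energies. The calculation gives a barrier above the separate reactants that comes to 82.4 kcal/mol. For the step as a whole it gives a reaction energy that comes to 4.1 kcal/mol. The way back has a 78.3 kcal/mol reverse barrier above the product.

That leaves the four items of the forecast, one by one. On the carbon-carbon distance: the blind forecast of 2.15 Å for C5-C1 at the transition state came out 0.05 Å too short, which counts as a hit. On the oxygen-hydrogen distance: the forecast of 1.35 Å for O8-H1 came out 0.14 Å too long, which counts as a hit. On the look of the saddle point: the blind forecast that the transition state would be central holds: this is a central transition state. On the height: the blind forecast of 85.0 kcal/mol for the barrier came out 2.6 kcal/mol too high.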